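`CC(C)(C)[C:8]1=[C:10](c2ccco2)[C:1](=[O:9])[C:6](=[O:5])[O:3]1>>CC(C)(C)[C:8]([C:10](c1ccco1)=[C:1]=[O:9])=[O:3].[C-:6]#[O+:5]`

`CC(C)(C)[C:8]1=[C:10](F)[C:1](=[O:9])[C:6](=[O:5])[O:3]1>>CC(C)(C)[C:8]([C:10](F)=[C:1]=[O:9])=[O:3].[C-:6]#[O+:5]`

Each of the two reactions drawn here, read from left to right, is a loss of carbon monoxide from a furan-2,3-dione to an alpha-oxoketene.

The single change between the two structures is the group on C10: the 2-furyl member carries a furan ring bonded there through its carbon next to the ring oxygen, and the fluoro member carries a fluorine atom. Everything else in the two reactants is the same. Each reactant is built on a five-membered ring. Going round it, O3 is bonded to C6, C6 to C1, C1 to C10, C10 to C8 and C8 back to O3, with a double bond between C8 and C10. C1 bears the carbonyl oxygen O9, C6 bears the carbonyl oxygen O5, and C8 bears a tert-butyl group. In both reactions two bonds break, O3-C6 and C6-C1, and no bond forms between atoms that were apart. The ring opens, and C6 departs with O5. O3-C8 rises to a double bond, C1-C10 rises to a double bond, C10-C8 drops to a single bond, and C6-O5 rises to a triple bond. C10 keeps its group and its two ring neighbours, so it is no atom of a broken bond; it stands directly next to C1, which loses C6. The products of each member are an open-chain alpha-oxoketene and carbon monoxide, the latter made of C6 and O5. In the ketene, C8 is a ketone carbon bearing O3 and the tert-butyl group, and C10 carries the varied group and is double-bonded to C1, which is double-bonded to O9.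

Both members' barriers are counted from the reactant at its lowest located minimum; the numbers compared are electronic energies in the gas phase; one set of geometries, from B3LYP-D3(BJ)/def2-SVP, serves both levels; gaps of 1.0 kcal/mol or less are left uncalled. For the 2-furyl member the barrier at B3LYP-D3(BJ)/def2-SVP is 34.8 kcal/mol, for the fluoro member it is 32.9 kcal/mol; the gap is 1.9 kcal/mol, and the lower barrier is the fluoro member's. At B3LYP-D3(BJ)/def2-TZVP the barrier is 30.3 kcal/mol for the 2-furyl member and 29.8 kcal/mol for the fluoro member; at 0.5 kcal/mol apart the two are too close to call. Between B3LYP-D3(BJ)/def2-SVP and B3LYP-D3(BJ)/def2-TZVP the two barriers move by -4.5 kcal/mol (the 2-furyl member) and -3.1 kcal/mol (the fluoro member): the gap (the fluoro member's barrier less the 2-furyl member's) goes from -1.9 kcal/mol to -0.5 kcal/mol and so moves by 1.4 kcal/mol. Among 345 counted pairs that 238 reactions of the class form, 3.4 kcal/mol is the median size of a barrier's move and 0.2 kcal/mol that of a gap's; eight of ten gaps move by 0.7 kcal/mol or less; of the 196 pairs whose gap is called at B3LYP-D3(BJ)/def2-SVP, the order at B3LYP-D3(BJ)/def2-TZVP is the same in 179, the reverse in none and too close to call in 17; this pair is one of those counted. As for a further pair of this class, the gap at B3LYP-D3(BJ)/def2-SVP stands for the gap at B3LYP-D3(BJ)/def2-TZVP, give or take 0.7 kcal/mol in eight cases of ten; a barrier by itself moves by 3.4 kcal/mol in the median, at least twice as far as a gap (0.2 kcal/mol); the 0.7 kcal/mol comes from the spread of the gaps' moves and says nothing of the error of either level. With 1.4 kcal/mol, the move of this pair's gap lies beyond the allowance of 0.7 kcal/mol; the fluoro member has the lower barrier at B3LYP-D3(BJ)/def2-SVP; at B3LYP-D3(BJ)/def2-TZVP the two are too close to call.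

How often such an estimate holds was counted on some computed cases of the class; for further cases it may hold less often.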